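Two bonds to settle in `c1ccc(/[CH:1]=[CH:2]/[CH2:3][SiH3:9])cc1>>c1ccc([C@H:1]([SiH3:9])[CH:2]=[CH2:3])cc1`: Si9-C1 forms and Si9-C3 breaks.

As drawn, from left to right, this step is a 1,3-silyl shift of an allylsilane.

I read the left side. C1 carries the phenyl ring and is doubly bonded to C2. C3 is a methylene carbon that carries the silyl group. Now the right side. The silyl group stands on C1, next to the phenyl ring, and C3 is the end of a terminal double bond. So the double bond has to move as well. C3-C2 rises to a double bond. C2-C1 drops to a single bond. C2 keeps its one hydrogen and gains no bond to silicon. C1 ends up with four different groups on it. That settles the bookkeeping, and I move on to the energy.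

The saddle point and the minima on both sides were optimised at B3LYP-D3(BJ)/def2-SVP. Every other level is a single point on those geometries. How high is the saddle point above the reactant? How far does that number differ from level to level?

I fix my convention now: what follows is electronic energy at B3LYP-D3(BJ)/def2-SVP in the gas phase wherever nothing else is named, with each barrier counted from the reactant at its lowest located minimum.

I take the shifts one level at a time, starting from the geometry's own level.

In electronic energy in the gas phase, the change from B3LYP-D3(BJ)/def2-SVP to M06-2X/def2-TZVP//B3LYP-D3(BJ)/def2-SVP lowers the barrier, counted from the reactant at its lowest located minimum, by 2.8 kcal/mol.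

Now the second single point on the same geometries.

In electronic energy in the gas phase, the change from B3LYP-D3(BJ)/def2-SVP to ωB97X-D/6-311+G(d,p)//B3LYP-D3(BJ)/def2-SVP raises the barrier, counted from the reactant at its lowest located minimum, by 1.5 kcal/mol.

With both shifts noted, I write out the barriers themselves, opening with the geometry's own level and keeping the same order.

The barrier in electronic energy above the reactant at its lowest located minimum in the gas phase, always with the saddle point and the minima on both sides as optimised at B3LYP-D3(BJ)/def2-SVP, comes to 48.2 kcal/mol at B3LYP-D3(BJ)/def2-SVP, 45.3 kcal/mol at M06-2X/def2-TZVP and 49.6 kcal/mol at ωB97X-D/6-311+G(d,p).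

One question is left: what separates the two ends of the step, with the saddle point set aside? I keep the same three levels in the same order. I begin with a 6.2 kcal/mol reaction energy in electronic energy between the separate, relaxed molecules of the two sides at B3LYP-D3(BJ)/def2-SVP in the gas phase. Next I write down a 4.9 kcal/mol reaction energy in electronic energy between the separate, relaxed molecules of the two sides at M06-2X/def2-TZVP//B3LYP-D3(BJ)/def2-SVP in the gas phase. I close with a 4.7 kcal/mol reaction energy in electronic energy between the separate, relaxed molecules of the two sides at ωB97X-D/6-311+G(d,p)//B3LYP-D3(BJ)/def2-SVP in the gas phase.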